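Which bonds change in this step, and what can its barrier tell me about a further reaction of the same class?

Let us take it from the groups on the reacting atoms, and the drawing gives us those directly: `Fc1cccc(C[CH:6]=[O+:4][BH3-:8])c1>>Fc1cccc(C[CH2:6][O:4][BH2:8])c1`. As drawn, from left to right, this step is a hydride shift from boron to carbon in the Lewis adduct of a borane and a carbonyl compound.

Start on the left side, at the boron. Boron B8 bears three hydrogens, one of them named H8, and its fourth bond goes to oxygen O4. The drawing gives B8 a formal negative charge and O4 a formal positive charge. O4 has a double bond to carbon C6. C6 bears one hydrogen of its own and a methylene group, and that methylene group links C6 to a benzene ring. The ring also carries a fluorine atom, and one ring carbon stands between the carbon with the fluorine and the carbon with the methylene group. The ring, its fluorine and the methylene group carry no labels, and they appear unchanged on the right side.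

Now take the named atoms. H8 starts on B8 and ends on C6, and these two atoms are linked through O4 on both sides of the arrow. The B8-H8 bond breaks. The H8-C6 bond forms in the same step. The C6-O4 bond drops to a single bond. B8-O4 is drawn as a single bond on both sides.

What is new on the right is a carbon with two hydrogens at C6, one of them H8, and a boron with two hydrogens at B8. The right side carries no formal charges.

In this class one molecule passes through the saddle point; level, geometries and harmonic frequencies: B3LYP-D3(BJ)/def2-SVP, gas phase; both barriers count from the reactant at its lowest located minimum. The energy that vibrations keep at absolute zero, the zero-point energy, differs between starting point and saddle point: that difference is added. The barrier goes from 15.5 kcal/mol in electronic energy to 14.2 kcal/mol with zero-point energy: by -1.3 kcal/mol. Four in five of 177 counted reactions of the class show a correction from -1.2 kcal/mol to -0.7 kcal/mol, median -0.9 kcal/mol. A margin of 0.3 kcal/mol around the electronic barrier less 0.9 kcal/mol took in at least four in five of these reactions: keep it for a further reaction. Here: 14.6 kcal/mol with the median correction, 14.2 kcal/mol by the calculation: 0.4 kcal/mol apart, outside the margin.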